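What does this step do to the ring, and what margin should I keep on the barrier of a further step like it?

Read the groups off the drawing, `C[c:1]1[c:8](C)[c:2](C)[nH][c:5]1N>>C[C:1]1=[C:8](C)[C:2]2(C)N[C:5]12N`: C1, C8 and C2 each carry a methyl group, and C5 carries an amino group. A class here gathers steps in which the same bonds change; in this step a carbon-carbon bond forms, an aromatic carbon-carbon bond becomes a double bond, two aromatic carbon-carbon bonds become single bonds and two aromatic carbon-nitrogen bonds become single bonds; its fellow members are steps that start from one molecule, from two public data sets, recomputed here. Of a structure only the changing bonds, and which of them have an atom in common, decide on membership; 9 non-hydrogen atoms is the largest member's size.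

The reactant is a pyrrole, a five-membered ring of four carbons and one nitrogen, and the ring runs C1, C8, C2, nitrogen, C5. The nitrogen carries a hydrogen and is bonded to both C2 and C5, which have no bond to each other as drawn. In this step C5-C2 forms, a new bond between the two carbons that flank the nitrogen. C5-C1 drops to a single bond, C2-C8 drops to a single bond, and C1-C8 rises to a double bond. The product has two rings that share C5-C2: a three-membered ring of C2, C5 and the nitrogen, and a four-membered carbon ring of C2, C5, C1 and C8 that holds the double bond. Each of C2 and C5 now bears four single bonds, one of them to the other carbon and one to the nitrogen.

Measured from the minimum at the reactant end of the path, the two barriers share one level, B3LYP-D3(BJ)/def2-SVP in the gas phase, which also gave geometries and harmonic frequencies; in this class one molecule passes through the saddle point. Zero-point energy is what a molecule's vibrations keep at absolute zero; a barrier takes in its change from starting point to saddle point. This step's barrier: 93.8 kcal/mol in electronic energy, 91.3 kcal/mol with zero-point energy; the correction is -2.5 kcal/mol. -2.4 kcal/mol is the median correction over 58 of the class's steps, and -2.9 kcal/mol to -1.6 kcal/mol holds four in five of them; the step told here lies inside that range. Taking 2.4 kcal/mol off the electronic barrier of each of these steps gave the one with zero-point energy to within 0.8 kcal/mol in at least four cases in five: the margin to keep. On this step the rule predicts 91.4 kcal/mol, the calculation finds 91.3 kcal/mol, 0.1 kcal/mol away, inside the margin.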